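Which groups sit on or next to the reacting atoms in `COC(OC)[C:3](=[C:10]=[O:9])[C:5](C)=[O:7].C[C:1]#[CH:6]>>COC(OC)[c:3]1[c:10](=[O:9])[cH:6][c:1](C)[o:7][c:5]1C`? The step drawn here, read from left to right, is a [4+2] cycloaddition of an alpha-oxoketene with an alkyne to a 4H-pyran-4-one.

The ketene `COC(OC)[C:3](=[C:10]=[O:9])[C:5](C)=[O:7]` has three neighbours on C3. One is a dimethoxymethyl group, whose own carbon holds two methoxy groups and one hydrogen. Another is C10, the middle carbon of the ketene unit, double-bonded to C3 on one side and to O9 on the other. The third is C5, the carbon of an acetyl group, which bears a methyl group and the carbonyl oxygen O7. C3 bears no hydrogen.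

What does the other molecule bring? `C[C:1]#[CH:6]` is propyne, with C1 and C6 joined by a triple bond. C1 carries a methyl group and C6 carries a hydrogen.

Which atoms of the ketene take part? The chain O7, C5, C3, C10 spans four atoms, and its two ends, O7 and C10, are the atoms that meet the alkyne.

Which ends pair up? O7 meets C1, the carbon with the methyl group, and the O7-C1 bond forms. C10 meets C6, the carbon with the hydrogen, and the C10-C6 bond forms.

What becomes of the bonds in between? C1-C6 drops to a double bond. O7-C5 drops to a single bond, C3-C10 drops to a single bond, and C5-C3 rises to a double bond. No bond breaks.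

What is new in `COC(OC)[c:3]1[c:10](=[O:9])[cH:6][c:1](C)[o:7][c:5]1C`? Its new ring has six members, five carbons and one oxygen, O7. In that ring C10 bears O9 as a ketone oxygen, flanked by C3 with the dimethoxymethyl group and C6 with its hydrogen. C1 and C5 each bear a methyl group, on either side of O7.

Both barriers are electronic energies in the gas phase, counted from the separated molecules, on geometries from B3LYP-D3(BJ)/def2-SVP. This step's barrier is 13.7 kcal/mol at B3LYP-D3(BJ)/def2-SVP and 20.8 kcal/mol at ωB97M-V/def2-TZVP: it moves by +7.1 kcal/mol. The class's own record, 47 steps computed alike: a median move of +7.3 kcal/mol, eight of ten from +6.1 kcal/mol to +8.3 kcal/mol: this step lies inside that span. For a next step of this class computed alike: add the class's median to the barrier at B3LYP-D3(BJ)/def2-SVP and allow for 1.2 kcal/mol: so near the sum came to the barrier at ωB97M-V/def2-TZVP in eight of ten or more of these steps. For this step too the sum came within the allowance: 21.0 kcal/mol, 0.2 kcal/mol from its barrier at ωB97M-V/def2-TZVP.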